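`CC(=O)N(C)[C:2]1=[C:8](C(F)(F)F)[N:4](C)[C:7](=[O:3])[C:1]1=O`

Let us draw the ring and see what hangs on it. C2 carries an acetylated methylamino nitrogen, C8 carries the trifluoromethyl group, and N4 carries a methyl group. C7 and C1 are neighbouring ring carbonyl carbons, with O3 on C7, and C7 is also bonded to N4. C2 and C8 share the ring's double bond. The ring as drawn has five members.

The step we want on the board is `CC(=O)N(C)[C:2]1=[C:8](C(F)(F)F)[N:4](C)[C:7](=[O:3])[C:1]1=O>>CC(=O)N(C)[C:2](/[C:8](C(F)(F)F)=[N:4]/C)=[C:1]=O.[C-:7]#[O+:3]`. The step drawn here, read from left to right, is a loss of carbon monoxide from a pyrrole-2,3-dione to an imidoylketene. Two bonds break, N4-C7 and C7-C1, and C7 leaves with O3 as carbon monoxide. In the drawing N4-C8 rises to a double bond, C1-C2 rises to a double bond, C7-O3 rises to a triple bond, and C2-C8 drops to a single bond.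

Suppose we had only these structures to go on. The forecaster reasoned that a bond between two carbonyl carbons would be weak, so C7-C1 should stretch first. It reasoned that the nitrogen lone pair would strengthen the amide bond N4-C7, and it expected this bond to rupture only afterward. The forecaster pictured two discernible stages under one barrier. The transition state should then lie roughly midway along the path. The forecaster also reasoned that a delocalized reactant would part with C7 only at a cost in energy.

With those expectations on the board, we turn to the calculation. One convention to start with: unless something else is named, an energy here is an electronic energy at B3LYP-D3(BJ)/def2-SVP in the gas phase, and a barrier is counted from the minimum at the reactant end of the path. And one for the bonds: the bond orders are of Wiberg's kind, in the IAO basis and the charges are IAO charges.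

Where does the transition state lie? The transition state comes at 59% of the stretch of the path in which the bonds change. We keep our eyes on C7 and its ties to N4 and C1: 59% into the stretch of the path in which the bonds change, the electronic energy at B3LYP-D3(BJ)/def2-SVP in the gas phase stands at 49.6 kcal/mol above the minimum at the reactant end of the path; N4-C7 is 2.18 Å long (bond order 0.25), C7-C1 is 2.25 Å long (0.24). On the placing of the saddle point, the blind forecast that the transition state would be central does not hold: the two breaking bonds have made 76% of their change in bond order at the transition state, on average: by that measure (under 40% early, over 60% late) it is late; where it lies on the way, in per cent of the stretch, is another measure.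

How high is that saddle point? The calculation gives a barrier in electronic energy above the minimum at the reactant end of the path at ωB97M-V/def2-TZVP//B3LYP-D3(BJ)/def2-SVP in the gas phase that comes to 46.9 kcal/mol. Beside it stands a barrier in electronic energy above the minimum at the reactant end of the path at B3LYP-D3(BJ)/def2-SVP in the gas phase that comes to 49.6 kcal/mol. The blind forecast of 36.0 kcal/mol for the barrier in electronic energy above the minimum at the reactant end of the path at B3LYP-D3(BJ)/def2-SVP in the gas phase was 13.6 kcal/mol too low.

What does the profile look like as a whole? The blind forecast that the path would run in two stages does not hold: the path has a single stage.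

At what points of the stretch is each breaking bond half changed? N4-C7 is half changed at 33% of the stretch of the path in which the bonds change, and C7-C1 is half changed at 44% of that stretch. The blind forecast that C7-C1 would change before N4-C7 along the path has these numbers leaning against it: they put N4-C7 ahead, though not by enough on every measure for a firm call.

Then we return to N4-C7 and C7-C1: 100% into the stretch of the path in which the bonds change, the electronic energy at B3LYP-D3(BJ)/def2-SVP in the gas phase stands at 45.8 kcal/mol above the minimum at the reactant end of the path; N4-C7 is 2.56 Å long (bond order 0.09), C7-C1 is 2.75 Å long (0.04). The point at 100% of that stretch is not the path's end: its energy stands 4.7 kcal/mol above the minimum at the product end of the path. For the whole step we have a reaction energy in electronic energy between the minima at the two ends of the path at B3LYP-D3(BJ)/def2-SVP in the gas phase that comes to 41.1 kcal/mol. B3LYP-D3(BJ)/def2-SVP puts this step's reaction energy too high: on the same geometries ωB97M-V/def2-TZVP gives +32.4 kcal/mol.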